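The forecaster reasoned from the drawn structures that two hydrogens on carbons that are not neighbours would leave as one molecule of dihydrogen. The starting compound is `CNCC#N`, written with labels as `N#C[CH2:5][NH:8][CH3:4]`. It carries a methyl group and a cyanomethyl group on one amine nitrogen, N8. The methyl carbon is C4 and bears H4. The carbon next to the cyano group is C5 and bears H5. As drawn, C4-H4 breaks, C5-H5 breaks, and H4-H5 forms. What remains is `[CH2+:4][NH:8][CH:5]=C=[N-]`, drawn with a positive formal charge on C4 and a negative one on the terminal nitrogen, beside `[H][H]`.

The forecaster argued that the lone pair of N8 would have to push toward C4 once H4 departs. It reasoned that the electron pair left at C5 would have to drain into the cyano group. The forecaster thought that taking dihydrogen out of a saturated framework should cost a great deal of energy, and it expected the charge-separated product to lie very high above the reactant. It reasoned that the cyano group and the nitrogen lone pair should each help somewhat, so that the barrier would lie below that of an unassisted elimination from a plain alkane. The forecaster judged that the bond reorganization would still be large, and it expected a very high barrier on that account.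

On the geometry the forecaster inferred that so costly a step should have a transition state resembling the product. It expected the new bond between the two hydrogens to be stretched only slightly beyond its final length. It expected both bonds from carbon to hydrogen to be well broken, with the one at C5 clearly stretched.

The calculation can now be taken up, geometry first. The reacting atoms C4, H4, H5, C5 and N8 close a ring of five atoms at the saddle point. The two bonds to be broken start from C4-H4 at 1.11 Å at the reactant end of the path and C5-H5 at 1.12 Å. At the saddle point the calculation gives lengths of 0.93 Å for H4-H5 and 1.65 Å for C4-H4 and 1.70 Å for C5-H5 at the transition state. For reference, the released molecule has H4-H5 at 0.76 Å at the product end of the path. The saddle point is characterised by a single imaginary frequency of 967i cm-1. In that motion, of the stretching of the three forming and breaking bonds in the imaginary mode, C4-H4 makes up 42%, and of the stretching of the three forming and breaking bonds in the imaginary mode, C5-H5 makes up 38%.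

How far has each bond gone? A convention is needed here: by bond order is meant the Wiberg bond order in the IAO basis, by charge the IAO charge, at B3LYP-D3(BJ)/def2-SVP. The calculation finds that H4-H5 has made 60% of its change in bond order at the transition state, that C4-H4 has made 64% of its change in bond order, and that C5-H5 has made 66% of its change in bond order. On average the three forming and breaking bonds stand at 63% of their change in bond order. The calculation also gives a synchronicity of 0.97 at the transition state, and the path has a single stage. The bond between the methyl carbon and the nitrogen is drawn single on both sides of the equation; the calculation gives C4-N8 with a bond order of 1.31 at the transition state. The charges on the two departing hydrogens can be followed as well. The calculation gives a charge of 0.10 e on H4 at the reactant end of the path and a charge of 0.13 e on H5. At the saddle point it gives a charge of -0.02 e on H4 at the transition state and a charge of -0.01 e on H5.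

The energies come next, and their convention is stated once: unless something else is named, an energy here is an electronic energy at ωB97M-V/def2-TZVP on geometries from B3LYP-D3(BJ)/def2-SVP in the gas phase, and a barrier is counted from the minimum at the reactant end of the path. The calculation gives a barrier of 69.6 kcal/mol in electronic energy above the minimum at the reactant end of the path at ωB97M-V/def2-TZVP//B3LYP-D3(BJ)/def2-SVP in the gas phase. For the step as a whole it gives a reaction energy of 54.4 kcal/mol in electronic energy between the minima at the two ends of the path at ωB97M-V/def2-TZVP//B3LYP-D3(BJ)/def2-SVP in the gas phase.

The guesses can now be set against these values, one at a time. On the height of the saddle point: the blind forecast of 98.0 kcal/mol for the barrier in electronic energy above the minimum at the reactant end of the path at ωB97M-V/def2-TZVP//B3LYP-D3(BJ)/def2-SVP in the gas phase came out 28.4 kcal/mol too high. On the new bond between the hydrogens: the blind forecast of 0.97 Å for H4-H5 at the transition state came out 0.04 Å too long, which counts as a hit. On the breaking bond at the cyanomethyl carbon: the forecast of 1.55 Å for C5-H5 came out 0.15 Å too short, which counts as a hit. On the place of the saddle point along the path: the blind forecast that the transition state would be late holds: the saddle point is late.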